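Start with what sits on the reacting atoms in `Clc1cccc(-c2cc[n:1][c:7]([N:4]=[N+:3]=[N-:9])c2)c1`. C7 is a carbon of a pyridine ring and carries the azide group through N4, with N3 in the middle of the chain and N9 at its free end. N1, the ring nitrogen, is bonded directly to C7 and carries no substituent. On the other side of C7 stands a ring carbon with no substituent, and the next ring carbon along bears the chlorophenyl group. The chlorine stands meta to the link between the two aryl rings. The right-hand side of the step is `Clc1cccc(-c2cc[n:1]3[n:9][n:3][n:4][c:7]3c2)c1`. As drawn, from left to right, this step is an azide-tetrazole ring closure.

Now follow the atoms from left to right. Both sides hold the same atoms: nothing is lost and nothing is added. The free end of the azide, N9, ends up bonded to the ring nitrogen. N1-N9 is the new bond, and it is the one bond of this step that forms. It closes a ring through N1, N9, N3, N4 and C7. No bond breaks in this step. Two bonds already present change their order. C7-N4, a single bond as drawn on the left, gains double-bond character in the new ring. N3-N9, drawn as a double bond in the azide, becomes a bond between two neighbouring nitrogens of the new ring, and its computed bond order goes down.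

The formal charges go as well: the azide is drawn with a plus on its middle nitrogen and a minus on its end nitrogen, and the product is drawn with no formal charges. The product has a five-membered ring of four nitrogens and one carbon, fused to the six-membered ring of the starting pyridine. The two rings share the ring nitrogen and the carbon that carried the azide. The chlorophenyl group is drawn the same on both sides, and none of its bonds is among those that change.

Energies are electronic, at B3LYP-D3(BJ)/def2-SVP in the gas phase, counted from the minimum at the reactant end of the path; how far a bond has come means the share made of its change in Wiberg bond order between the path's two ends. 20.6 kcal/mol is the barrier, +1.5 kcal/mol the reaction energy. The saddle point in numbers: N1-N9 1.98 Å (bond order 0.45). There the forming bond has come 37% of its way; in its class, 382 steps computed alike, the median is 36% and eight of ten lie between 23% and 39%: this step lies inside that span. These steps split at their median reaction energy, +0.9 kcal/mol: the half with the lower reaction energies has its saddle points at a median of 25%, the other half at 38%: in this class the bonds have come less far at the saddle points of the steps with the lower reaction energies; this step is of the half with the higher reaction energies. Its class beside two others computed alike, in the order of their median reaction energies; each gives that median and the median of how far the bonds have come at the saddle points: a 1,3-dipolar cycloaddition of a nitrile oxide to an alkene, 1,461 steps: -34.6 kcal/mol, 26%; a transfer of two hydrogens from formic acid to an imine, drawn as one step, 37 steps: -17.3 kcal/mol, 50%; this step's class, 382 steps: +0.9 kcal/mol, 36%. On a next step of this step's class allow for 13 points to either side of the class's median: eight of ten or more of its steps lie within that; less far the lower that next step's reaction energy. B3LYP-D3(BJ)/def2-SVP puts this step's reaction energy too high: on the same geometries ωB97M-V/def2-TZVP gives -4.0 kcal/mol. In electronic energy the step is therefore downhill, not uphill. At ωB97M-V/def2-TZVP the median reaction energy for this step's class would be about -5 kcal/mol in place of +0.9 kcal/mol, so over half of the steps counted for it are downhill, not uphill. At ωB97M-V/def2-TZVP the median reaction energy for the 1,3-dipolar cycloaddition of a nitrile oxide to an alkene would be about -45 kcal/mol in place of -34.6 kcal/mol.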